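In `CC(=O)[C:5]1([N+:6](=[O:7])[O-:4])CCCCC[CH2:8]1>>CC(=O)[C:5]1=[CH:8]CCCCC1.[N:6](=[O:7])[OH:4]`, the ring of the reactant has seven members. C5 is a ring carbon that carries two groups, an acetyl group and the nitro group, whose nitrogen N6 is bonded directly to C5. C8 is the neighbouring ring carbon, and it bears H8. O4 is one of the two oxygens on N6, so H8 and O4 sit on the two ends of a short chain running through C8, C5 and N6. As drawn, from left to right, this step is a five-centre loss of nitrous acid from a nitroalkane. Read from the drawing, H8-O4 forms, H8-C8 breaks and C5-N6 breaks, while C8-C5 rises to a double bond. The acetyl group stays on C5 in the product.

Two questions are open. How far has each of these bonds come at the saddle point, and do the hydrogen transfer and the loss of nitrogen from C5 belong to one movement? The reactant end has H8-C8 measuring 1.10 Å at the reactant end of the path and C5-N6 measuring 1.55 Å. The optimised saddle point has 1.30 Å for H8-O4 and 1.34 Å for H8-C8 and 2.32 Å for C5-N6 at the transition state. Bond orders are Wiberg bond orders in the IAO basis and charges are IAO charges, at B3LYP-D3(BJ)/def2-SVP. In these terms the saddle point has a bond order of 0.40 for H8-O4 at the transition state, a bond order of 0.42 for H8-C8 and a bond order of 0.17 for C5-N6. For the two ring carbons, the same structure has a bond order of 1.40 for C8-C5. The three forming and breaking bonds have made 62% of their change in bond order on average, and this is a late transition state. Comparing the bonds to C5 and to H8, at the transition state, H8-O4 is less advanced than C5-N6, and C5-N6 is further along than H8-C8 at the transition state.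

What moves in the crossing itself? The saddle point has a single imaginary frequency of 1330i cm-1. Of the stretching of the three forming and breaking bonds in the imaginary mode, C5-N6 makes up 0%. Along the path H8-C8 and H8-O4 change together, and the path has a single stage.

Where does charge shift on the way? The hydrogen in transit has 0.16 e on H8 at the reactant end of the path and 0.28 e on H8 at the transition state. The nitrogen has 0.55 e on N6 at the reactant end of the path and 0.28 e on N6 at the transition state.

How high is the climb, and where does the step end? In what comes now, energies are given in free energy (harmonic, 1 atm) at ωB97M-V/def2-TZVP//B3LYP-D3(BJ)/def2-SVP in the gas phase and a barrier is counted from the reactant at its lowest located minimum, unless something else is named. The calculation places the saddle point at a barrier of 38.7 kcal/mol above the reactant at its lowest located minimum, in free energy (harmonic, 1 atm) at ωB97M-V/def2-TZVP//B3LYP-D3(BJ)/def2-SVP in the gas phase. The end of the step comes at a reaction energy of -0.8 kcal/mol between the separate, relaxed molecules of the two sides, in free energy (harmonic, 1 atm) at ωB97M-V/def2-TZVP//B3LYP-D3(BJ)/def2-SVP in the gas phase.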